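Four paths leave one molecule. All of them start from `O=C[C@@H:2]([O:1][CH:6]=[CH2:9])[CH:3]=[CH2:8]`. I read the chain: C9 is double-bonded to C6, C6 is bonded to O1, O1 to C2, C2 to C3, and C3 is double-bonded to C8. C2 also carries the aldehyde group. That chain has six atoms, and C8 and C9 are its two ends. Every path joins those ends. C9-C8 forms and O1-C2 breaks. C6-O1 rises to a double bond, and C2-C3 rises to a double bond. C9-C6 drops to a single bond, and C3-C8 drops to a single bond. At each transition state the reacting atoms form a ring of six atoms, with the aldehyde carbonyl on C2 s-cis to the forming C2-C3 double bond in all four cases.

The bonds give me no fork, then. The names do. The chair Z-alkene path and the boat Z-alkene path both lead to `O=C/[CH:2]=[CH:3]\[CH2:8][CH2:9][CH:6]=[O:1]`. The chair E-alkene path and the boat E-alkene path both lead to `O=C/[CH:2]=[CH:3]/[CH2:8][CH2:9][CH:6]=[O:1]`. In both products, C6 ends as a second aldehyde carbon. Three questions stay open. What does each transition state look like? How high is each barrier? What goes with the barrier across the four?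

I measure progress in bond order. By bond order is meant the Wiberg bond order in the IAO basis, at B3LYP-D3(BJ)/def2-SVP. I start with the new bond on the two chair paths. C9-C8 has made 24% of its change in bond order at the transition state of the chair Z-alkene path, and C9-C8 has made 25% of its change in bond order at the transition state of the chair E-alkene path. Now the two boat paths. C9-C8 has made 22% of its change in bond order at the transition state of the boat Z-alkene path, and C9-C8 has made 22% of its change in bond order at the transition state of the boat E-alkene path. Which of the two bonds, the one forming or the one breaking, has come further? O1-C2 is further along than C9-C8 at the transition state of the chair Z-alkene path, and O1-C2 is further along than C9-C8 at the transition state of the chair E-alkene path. I check the boats too. At the transition state of the boat Z-alkene path, O1-C2 is further along than C9-C8, and O1-C2 is further along than C9-C8 at the transition state of the boat E-alkene path.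

Now the energies. What follows is electronic energy at ωB97M-V/def2-TZVP on geometries from B3LYP-D3(BJ)/def2-SVP in the gas phase wherever nothing else is named, with each barrier counted from the reactant at its lowest located minimum. I set the four paths side by side. In rising order of the barrier in electronic energy above the reactant at its lowest located minimum at ωB97M-V/def2-TZVP//B3LYP-D3(BJ)/def2-SVP in the gas phase: the chair Z-alkene path, 29.7 kcal/mol; the chair E-alkene path, 31.4 kcal/mol; the boat Z-alkene path, 35.3 kcal/mol, and the boat E-alkene path, 35.6 kcal/mol, about the same. For the two chair paths, the chair Z-alkene path is favoured over the chair E-alkene path, of the paths computed. In the calculation, the barrier in electronic energy above the reactant at its lowest located minimum at ωB97M-V/def2-TZVP//B3LYP-D3(BJ)/def2-SVP in the gas phase of the chair E-alkene path lies 1.7 kcal/mol above that of the chair Z-alkene path. I compare the boats with that same chair path. For the first boat, the barrier in electronic energy above the reactant at its lowest located minimum at ωB97M-V/def2-TZVP//B3LYP-D3(BJ)/def2-SVP in the gas phase of the boat Z-alkene path lies 5.6 kcal/mol above that of the chair Z-alkene path. For the second, the barrier in electronic energy above the reactant at its lowest located minimum at ωB97M-V/def2-TZVP//B3LYP-D3(BJ)/def2-SVP in the gas phase of the boat E-alkene path lies 5.9 kcal/mol above that of the chair Z-alkene path.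

What about the two sides of the reaction? In rising order of the reaction energy in electronic energy between the separate, relaxed molecules of the two sides at ωB97M-V/def2-TZVP//B3LYP-D3(BJ)/def2-SVP in the gas phase: the boat E-alkene path, -23.6 kcal/mol, and the chair E-alkene path, -23.6 kcal/mol, about the same; the boat Z-alkene path, -21.8 kcal/mol, and the chair Z-alkene path, -21.8 kcal/mol, about the same. Does the reaction energy go along with the barrier here? Among the four paths, in two of the three pairs that differ in both, the lower barrier in electronic energy above the reactant at its lowest located minimum at ωB97M-V/def2-TZVP//B3LYP-D3(BJ)/def2-SVP in the gas phase goes with the higher reaction energy between the separate, relaxed molecules of the two sides, in the other one with the lower: the two do not go one way together; in two further pairs the barrier differs though the reaction energy does not.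

I turn back to the transition states, one question at a time. Where does each stand on its path? The transition state of the chair Z-alkene path is early, and the transition state of the chair E-alkene path is early. The transition state of the boat Z-alkene path is central, and the transition state of the boat E-alkene path is central. How far has the breaking bond come across the four? In rising order of the share of its change in bond order that O1-C2 has made at the transition state: the chair E-alkene path, 54%, and the chair Z-alkene path, 54%, about the same; the boat Z-alkene path, 60%, and the boat E-alkene path, 62%, about the same. What do the distances measure? In rising order of the length of C9-C8 at the transition state: the chair E-alkene path, 2.50 Å, and the chair Z-alkene path, 2.51 Å, about the same; the boat E-alkene path, 2.58 Å, and the boat Z-alkene path, 2.60 Å, about the same. Among the four paths, in every pair that differs in both, the lower barrier in electronic energy above the reactant at its lowest located minimum at ωB97M-V/def2-TZVP//B3LYP-D3(BJ)/def2-SVP in the gas phase goes with the shorter C9-C8 distance at the transition state; in one further pair the barrier differs though that distance does not. Now the other distance. In rising order of the length of O1-C2 at the transition state: the chair Z-alkene path, 1.89 Å; the chair E-alkene path, 1.93 Å; the boat Z-alkene path, 1.99 Å, and the boat E-alkene path, 2.00 Å, about the same. Among the four paths, in every pair that differs in both, the lower barrier in electronic energy above the reactant at its lowest located minimum at ωB97M-V/def2-TZVP//B3LYP-D3(BJ)/def2-SVP in the gas phase goes with the shorter O1-C2 distance at the transition state.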